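`Fc1cccc([C@H:4]2[CH2:1][C:5](C(F)(F)F)=[N:6]2)c1>>Fc1cccc(/[CH:4]=[N:6]/[C:5](C(F)(F)F)=[CH2:1])c1`

`CCC(=O)[C@H:4]1[CH2:1][C:5](C(F)(F)F)=[N:6]1>>CCC(=O)/[CH:4]=[N:6]/[C:5](C(F)(F)F)=[CH2:1]`

As drawn, from left to right, either reaction is a four-electron ring opening of a 1-azetine.

The single change between the two structures lies on C4: the 3-fluorophenyl member carries there a benzene ring with a fluorine atom meta to the point of attachment, and the propanoyl member carries a carbonyl group whose carbon is joined to C4 and to an ethyl chain. Elsewhere the two reactants are drawn alike. Each reactant is a four-membered ring of three carbon atoms and one nitrogen atom, with one double bond in the ring. In that ring, C1 is a methylene carbon joined to C4 and C5; C4 bears one hydrogen atom and the varied group and is joined to N6; N6 is doubly bonded to C5; and C5 carries a trifluoromethyl group outside the ring. In both reactions C1-C4 breaks and the ring opens. C1-C5 rises to a double bond, N6-C4 rises to a double bond, and C5-N6 drops to a single bond. The varied group stands directly on C4, an atom of the breaking bond, and as drawn the group itself stays intact. Each product is an open chain: C1 is a terminal methylene carbon doubly bonded to C5, C5 keeps the trifluoromethyl group and is singly bonded to N6, and N6 is doubly bonded to C4, which bears one hydrogen atom and the varied group.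

No lower barrier is named where the two lie within 1.0 kcal/mol; the barriers are given in electronic energy, all of them at B3LYP-D3(BJ)/def2-SVP; the zero of both barriers is the reactant at its lowest located minimum; the energies in both media rest on the geometries optimised in the gas phase. For the 3-fluorophenyl member the barrier in the gas phase is 26.2 kcal/mol, for the propanoyl member it is 31.7 kcal/mol; the gap is 5.5 kcal/mol, and the lower barrier is the 3-fluorophenyl member's. In a conductor-like polarizable continuum model of toluene the barrier is 26.2 kcal/mol for the 3-fluorophenyl member and 31.6 kcal/mol for the propanoyl member; the 3-fluorophenyl member's is the lower by 5.4 kcal/mol. With the change of medium the 3-fluorophenyl member's barrier moves by 0.0 kcal/mol and the propanoyl member's by -0.1 kcal/mol; taken as the propanoyl member's barrier less the 3-fluorophenyl member's, the gap is +5.5 kcal/mol in the gas phase and +5.4 kcal/mol in the conductor-like model of toluene, a move of 0.1 kcal/mol. Taking the counted pairs of the class together, 399 pairs of 336 reactions, by size, the median move is 0.2 kcal/mol for a barrier and 0.2 kcal/mol for a gap, and eight gaps of ten move by 0.5 kcal/mol or less; counted over the 266 pairs whose gap is called in the gas phase: the same order in the conductor-like model of toluene in 256, the other order in none, too close to call in 10; this pair is one of those counted. Should a further pair of this class come up, the gap in the conductor-like model of toluene is estimated as the gap in the gas phase, plus or minus 0.5 kcal/mol in eight cases of ten; a barrier's own median move, 0.2 kcal/mol, does not exceed a gap's 0.2 kcal/mol; how true the continuum model is lies outside these numbers. The gap of this pair moves by 0.1 kcal/mol, which lies within the 0.5 kcal/mol that covers eight cases of ten; the pair's order holds: the 3-fluorophenyl member has the lower barrier in the gas phase and in the conductor-like model of toluene.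

How often such an estimate holds was counted on some computed cases of the class; for further cases it may hold less often.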